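Which bonds form and break in the step `C[C:4](=[CH:5][CH-:1][N+:9](c1cccnc1)=[CH2:7])[CH3:6]>>C[C:4](/[CH:5]=[CH:1]\[N:9](c1cccnc1)[CH3:7])=[CH2:6]`, and what are the molecules on its two sides? H6-C7 forms and H6-C6 breaks: H6 is bonded to C6 on the left and to C7 on the right. The step drawn here, read from left to right, is a [1,6] shift of hydrogen from a methyl group, cis to the dipole on the far carbon of the vinyl group, to the methylene end of a vinyl azomethine ylide, giving an N-methyl-1-aminodiene. C7 is the methylene carbon of the ylide, drawn with a double bond to N9, and C6 is a methyl carbon on C4. N9 bears a pyridine ring, attached at a ring carbon meta to the ring nitrogen, and C4 bears another methyl group. The molecule on the left has formal charges, plus on N9 and minus on C1, and is neutral overall. On the right stands an isomer with no formal charges. In it N9-C7 drops to a single bond, and C7 is the carbon of a methyl group on N9. C6 is a methylene end, and C6-C4 rises to a double bond. C4-C5 drops to a single bond, and C5-C1 rises to a double bond. The four carbons C6, C4, C5 and C1 make up the diene of the product, with N9 on its end carbon C1. The C5-C1 double bond is drawn with C4 and N9 cis. A reaction energy here is the product side's energy less the reactant side's, taken between the reactant and the product, each at its lowest located minimum; in this class one molecule becomes another; the geometries, the harmonic frequencies and the energies all come from one level, B3LYP-D3(BJ)/def2-SVP in the gas phase; each species counts as an ideal gas at 1 atm, 298.15 K; what is called the entropy term is minus the temperature times the change of entropy: plus where entropy is lost, minus where it is gained. This step has an electronic reaction energy of -25.2 kcal/mol; in free energy it stands at -22.7 kcal/mol: a correction of +2.5 kcal/mol. As many molecules come out as went in, so free motion is neither won nor lost to speak of: the entropy term alone comes to +1.2 kcal/mol; the remaining +1.3 kcal/mol of the correction comes from zero-point energy and thermal enthalpy. Leaving the class aside and counting all 17,607 computed steps in which one molecule becomes another, none larger than 26 non-hydrogen atoms, +0.1 kcal/mol is the median correction, and from -1.6 kcal/mol to +3.1 kcal/mol lie four in five; so the rule by the count of molecules reads, for a step of no known class: its electronic reaction energy unchanged, with 3.0 kcal/mol as the margin. Within the class, over 127 counted steps, the correction has its median at +1.4 kcal/mol; +0.3 kcal/mol to +2.5 kcal/mol holds four of five; the step told here stands at the upper end of that range. The class's rule gives a further step's reaction energy in free energy as its electronic reaction energy plus 1.4 kcal/mol, and its margin is 1.1 kcal/mol (that range's widest reach from the median: at least four in five of the counted corrections are inside that margin); what the margin covers is the correction's spread, not the error of a reaction energy; a class whose margin is over half of its median (1.1 kcal/mol on 1.4 kcal/mol) settles the correction's sign in four cases of five and leaves its size between +0.3 kcal/mol and +2.5 kcal/mol: the sign carries over, the amount does not. This step by the count of molecules: -25.2 kcal/mol unchanged, against -22.7 kcal/mol from the calculation, a gap of 2.5 kcal/mol, inside the count's margin of 3.0 kcal/mol. The class's rule yields -25.2 kcal/mol plus 1.4 kcal/mol, that is -23.8 kcal/mol, and leaves 1.1 kcal/mol to the computed -22.7 kcal/mol: inside the class's margin of 1.1 kcal/mol; the nearer estimate is the class's.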